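`CC(C)(C)c1cc[c:2](-[c:1]2[n:6][o:7][c:8](=O)[o:3]2)o1`

I start with the ring. C1 carries the furan ring through C2. N6 and O3 are the neighbours of C1 in a five-membered ring. N6 is bonded to O7, and both O7 and O3 are bonded to C8, which bears a carbonyl oxygen. The furan has a tert-butyl group on its other carbon next to the ring oxygen. Here is the step: `CC(C)(C)c1cc[c:2](-[c:1]2[n:6][o:7][c:8](=O)[o:3]2)o1>>CC(C)(C)c1cc[c:2]([N:6]=[C:1]=[O:3])o1.O=[C:8]=[O:7]`. The step drawn here, read from left to right, is a loss of carbon dioxide from a dioxazolone to an isocyanate (the Lossen type).

I read off the changes. C2-N6 forms. C2-C1, N6-O7 and C8-O3 break. So C2 moves from C1 to N6, and C8 leaves with O7 as carbon dioxide. N6, C1 and O3 stay behind as the isocyanate unit.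

The forecaster reasoned that the electron-rich furan could bridge the gap from C1 to N6 as N6-O7 broke. The forecaster judged that this help should trim the barrier. It reasoned that the costly ring opening would be only partly repaid by the migration. The forecaster expected C2-N6 to develop while C2-C1 was still largely intact. It thought C2-C1 would give way only past the transition state. The forecaster concluded that the transition state would be early. The path should run in two stages, ring opening and then group migration.

Now I go to the calculation. Unless something else is named, an energy here is an electronic energy at B3LYP-D3(BJ)/def2-SVP in the gas phase and a barrier is counted from the minimum at the reactant end of the path. The charges are IAO charges and the bond orders are of Wiberg's kind, in the IAO basis. I fix my eye on N6-O7 and C8-O3 here, and once 3% of the stretch of the path in which the bonds change lies behind, the electronic energy at B3LYP-D3(BJ)/def2-SVP in the gas phase has come to 11.9 kcal/mol above the minimum at the reactant end of the path; C2-N6 measures 2.34 Å (bond order 0.02), C2-C1 measures 1.48 Å (1.01), N6-O7 measures 1.50 Å (0.92), C8-O3 measures 1.50 Å (0.84).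

Where does the transition state lie? The transition state lies at 31% of the stretch of the path in which the bonds change. The blind forecast that the transition state would be early does not hold: judged by how far the bond changes have come at the transition state, 43% on average (under 40% early, over 60% late), the transition state is central; the per cent of the stretch says where it lies on the way, which is another measure.

That saddle is my next stop. How high is it? The calculation has a barrier that comes to 42.6 kcal/mol above the minimum at the reactant end of the path, in electronic energy at ωB97M-V/def2-TZVP//B3LYP-D3(BJ)/def2-SVP in the gas phase. Beside it stands a barrier that comes to 38.9 kcal/mol above the minimum at the reactant end of the path, in electronic energy at B3LYP-D3(BJ)/def2-SVP in the gas phase. The blind forecast of 29.0 kcal/mol for the barrier in electronic energy above the minimum at the reactant end of the path at B3LYP-D3(BJ)/def2-SVP in the gas phase lies 9.9 kcal/mol under the calculated value.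

Now the bonds. Do they change together or one after the other? Along the path C2-N6 lags behind N6-O7, and along the path C2-C1 lags behind C8-O3. The blind forecast that C2-N6 would change before C2-C1 along the path has the numbers leaning for it: the bond orders late on the path put C2-N6 ahead, though not by enough on every measure for a firm call.

Then the shape of the path: the forecast that the path would run in two stages does not hold: the path has a single stage.

I turn to C2-N6 and C2-C1, and once 76% of the stretch of the path in which the bonds change lies behind, the electronic energy at B3LYP-D3(BJ)/def2-SVP in the gas phase has come to 0.6 kcal/mol above the minimum at the reactant end of the path; C2-N6 measures 1.47 Å (bond order 0.87), C2-C1 measures 1.72 Å (0.37), N6-O7 measures 2.60 Å (0.00), C8-O3 measures 2.44 Å (0.02). From the point at 76% of that stretch the energy has 47.5 kcal/mol yet to fall to the minimum at the product end of the path. Last comes a reaction energy of -46.9 kcal/mol between the minima at the two ends of the path, in electronic energy at B3LYP-D3(BJ)/def2-SVP in the gas phase.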